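Which bonds change in the rearrangement `C[C@:5]1([C:2](=O)c2ccccc2F)[CH:8]=[CH:3][CH:6]=[CH:4]1>>C[C:5]1=[CH:4][CH:6]=[CH:3][C@@H:8]1[C:2](=O)c1ccccc1F`, and how high is the barrier of this step?

C2-C8 has to form and C2-C5 has to break. C2 is the carbonyl carbon of the acyl group, which carries a fluorophenyl ring with the fluorine ortho to the carbonyl. In the reactant, C5 is the saturated carbon of a five-membered ring: it bears the methyl group and the acyl group, and C8 and C4 are its two ring neighbours. It has four bonds to carbon and none to hydrogen. The other four ring atoms each bear one hydrogen, and they make up the diene, in the sequence C8, C3, C6, C4, with double bonds in C8-C3 and C6-C4 and a single bond in C3-C6.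

The acyl group passes from C5 to its ring neighbour C8. C2 keeps its oxygen and its fluorophenyl ring, and the methyl group stays on C5. The new bond at C8 gives that carbon four single bonds, so C8-C3 drops to a single bond. C5 now needs a partner for its fourth valence, so C5-C4 rises to a double bond. C6-C4 drops to a single bond and C3-C6 rises to a double bond. The product `C[C:5]1=[CH:4][CH:6]=[CH:3][C@@H:8]1[C:2](=O)c1ccccc1F` is again a five-membered ring with two double bonds: C8 is now the saturated ring carbon, bearing one hydrogen and the acyl group. What remains to ask is the height of the saddle point between these two structures.

Energies are electronic, at B3LYP-D3(BJ)/def2-SVP; the barrier is counted from the minimum at the reactant end of the path; each number in a solvent rests on single points at the gas-phase geometries and is set against the gas phase; 0.5 kcal/mol or less counts as about the same. For this step the calculation finds a barrier of 17.9 kcal/mol in the gas phase. The saddle point links the diene with the acyl group on C5 to the diene with the acyl group on C8. The conductor-like model raises the barrier by 0.4 kcal/mol in acetonitrile and raises it by 0.2 kcal/mol in toluene: both count as about the same as in the gas phase. SMD raises the barrier by 0.3 kcal/mol in acetonitrile and raises it by 0.1 kcal/mol in toluene: both count as about the same as in the gas phase. Which of the two continuum models is used, the conductor-like one or SMD, moves the barrier by no more than 0.5 kcal/mol for either solvent. Charges are IAO charges. The labelled atoms are the carbonyl carbon C2 and the ring carbons C5, C8, C3, C6 and C4: at them C2-C8 forms, C2-C5 breaks, C5-C4 and C3-C6 rise to double bonds, and C8-C3 and C6-C4 drop to single bonds. At the transition state the labelled atoms bear about as much charge, signs aside, as at the reactant end of the path. In every 100 steps computed alike whose labelled atoms bear about as much charge, signs aside, at the transition state, acetonitrile in the conductor-like model lowers the barrier in 46, raises it in 18 and leaves it about the same in 36: this step belongs to the 36 with about the same barrier; in SMD acetonitrile leaves this step's barrier about the same.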